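The forecaster saw the structures, the bonds that change, the level, the medium and the question. It saw no number from the calculation. I start from the same drawing.

`CC(C)O[C:4]1=[C:9](Cl)[C:6](=[O:7])[C:10](=[O:3])[O:1]1>>CC(C)O[C:4]([C:9](Cl)=[C:6]=[O:7])=[O:1].[C-:10]#[O+:3]`

The step drawn here, read from left to right, is a loss of carbon monoxide from a furan-2,3-dione to an alpha-oxoketene.

I read the ring. It has five atoms: O1, C4, C9, C6 and C10. C10 carries O3 and C6 carries O7. C9 carries the chlorine. C4 carries the isopropoxy group. Two bonds break: O1-C10 and C10-C6. That frees C10 and O3 as carbon monoxide. In the open chain, C9-C4 drops to a single bond. O1-C4 rises to a double bond, C6-C9 rises to a double bond, and in the departing fragment C10-O3 rises to a triple bond. That settles the atoms. Now the forecast.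

The forecaster reasoned that breaking two ring bonds while forming only pi bonds should cost real energy. It reasoned that these diones should survive room temperature, and it expected a barrier in the heating range. Then it turned to the two breaking bonds. The forecaster thought C10-C6 should be the weakest ring bond, since it joins two carbonyl carbons. It expected that bond to stretch well beyond a single bond, since breaking it would release the ketene. The forecaster thought O1-C10 would keep some ester-like stabilisation, and it expected that bond to lengthen only moderately. The forecaster concluded that one bond would be largely broken and the other only partly loosened. It judged that such a transition state should be central.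

I leave the forecast there and turn to the calculation. What follows is electronic energy at ωB97X-D/def2-TZVP on geometries from B3LYP-D3(BJ)/def2-SVP in the gas phase wherever nothing else is named, with each barrier counted from the reactant at its lowest located minimum.

I take the height of the step. The calculation gives a barrier in electronic energy above the reactant at its lowest located minimum at ωB97X-D/def2-TZVP//B3LYP-D3(BJ)/def2-SVP in the gas phase that comes to 21.8 kcal/mol. The blind forecast of 30.0 kcal/mol for the barrier in electronic energy above the reactant at its lowest located minimum at ωB97X-D/def2-TZVP//B3LYP-D3(BJ)/def2-SVP in the gas phase was 8.2 kcal/mol too high.

For the step as a whole, I note an 8.4 kcal/mol reaction energy in electronic energy between the separate, relaxed molecules of the two sides at ωB97X-D/def2-TZVP//B3LYP-D3(BJ)/def2-SVP in the gas phase.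

Now the geometry, one bond at a time. I begin with O1-C10. The ring starts with an O1-C10 distance of 1.42 Å at the reactant end of the path. The optimised saddle structure has an O1-C10 distance of 2.14 Å at the transition state. The forecast of 1.58 Å for O1-C10 was 0.56 Å too short.

The other ring bond is C10-C6. The ring starts with a C10-C6 distance of 1.56 Å at the reactant end of the path. The same saddle structure has a C10-C6 distance of 2.05 Å at the transition state. The forecast of 2.05 Å for C10-C6 was exactly right, which counts as a hit.

Lengths are one measure. Bond orders are the next. Bond orders are Wiberg bond orders in the IAO basis and charges are IAO charges, at B3LYP-D3(BJ)/def2-SVP.

The two breaking bonds show an O1-C10 bond order of 0.20 at the transition state and a C10-C6 bond order of 0.37. Along the chain I read an O1-C4 bond order of 1.55 and a C9-C4 bond order of 1.11. Around C6 I read a C6-C9 bond order of 1.44 and a C6-O7 bond order of 1.93. The departing fragment has a C10-O3 bond order of 2.42.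

What happens to the charges? At the departing carbon I compare C10 with a charge of 0.47 e at the reactant end of the path with C10 with a charge of 0.29 e at the transition state. At the ring oxygen I compare O1 with a charge of -0.34 e at the reactant end of the path with O1 with a charge of -0.46 e at the transition state.

Now the path itself. The path has a single stage. Along the path O1-C10 changes before C10-C6. The step has a synchronicity of 0.84 at the transition state.

How far have the breaking bonds come? O1-C10 stands at 80% of its change in bond order at the transition state. C10-C6 stands at 57% of its change in bond order. The two breaking bonds have made 69% of their change in bond order on average. The blind forecast that the transition state would be central does not hold: the saddle point is late.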